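What happens to the bonds when this bromine-bearing nitrile oxide meets this acetate, and how high is the barrier?

Take the groups on the reacting atoms from the drawing: `Br[C:2]#[N+:1][O-:4].CC(=O)O[CH:3]=[C:7](C)C>>CC(=O)O[C@@H:3]1[O:4][N:1]=[C:2](Br)[C:7]1(C)C`. As drawn, from left to right, this step is a 1,3-dipolar cycloaddition of a nitrile oxide to an alkene.

Let us go through the two molecules in turn. The nitrile oxide `Br[C:2]#[N+:1][O-:4]` offers a chain of three reacting atoms: C2, N1 and O4. C2 carries a bromine atom and is triply bonded to N1. N1 bears a formal positive charge, O4 bears a formal negative charge, and O4 is the end of the chain. The molecule as a whole is neutral.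

The alkene `CC(=O)O[CH:3]=[C:7](C)C` has its double bond between C3 and C7, and its two ends are different. C3 carries one hydrogen and the oxygen of an acetate group, so the ester group is attached to the alkene through that oxygen. C7 carries two methyl groups and no hydrogen.

Now the changes as drawn. Two bonds form. C2-C7 forms between the carbon end of the chain and the carbon with the methyl groups. O4-C3 forms between the oxygen end of the chain and the carbon with the acetate group. C2-N1 drops to a double bond, and C7-C3 drops to a single bond. At the saddle point the reacting atoms C2, N1, O4, C3 and C7 form a ring of five atoms.

The product `CC(=O)O[C@@H:3]1[O:4][N:1]=[C:2](Br)[C:7]1(C)C` holds a new five-membered ring of one oxygen, one nitrogen and three carbons, and the formal charges are gone. C2 still bears its bromine, C7 now bears two ring bonds and both methyl groups, and C3 bears hydrogen, the acetate oxygen, O4 and C7, which makes it a stereocentre, drawn with one configuration.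

Counted from the separated molecules; in this class two molecules meet at the saddle point; all at B3LYP-D3(BJ)/def2-SVP, geometries and harmonic frequencies too, as ideal gases at 298.15 K and 1 atm each. From electronic to Gibbs free energy a barrier adds three changes: zero-point energy, thermal enthalpy, and entropy times minus the temperature. This reaction's barrier: 6.7 kcal/mol in electronic energy, 19.8 kcal/mol in free energy; the correction is +13.1 kcal/mol. Two molecules become one unit at the saddle point, so free motion turns into vibration: the entropy term alone comes to +13.3 kcal/mol. 1,460 reactions of the class are counted: their median correction is +13.2 kcal/mol, and four of five run from +11.6 kcal/mol to +14.5 kcal/mol; here it lies inside that range. What to try on a further reaction of the class: add 13.2 kcal/mol, allow a margin of 1.6 kcal/mol; at least four cases in five stayed inside that. Here: 6.7 kcal/mol plus 13.2 kcal/mol makes 19.9 kcal/mol, against 19.8 kcal/mol computed: 0.1 kcal/mol apart, inside the margin.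

How often such an estimate holds was counted on some computed cases of the class; for further cases it may hold less often.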